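What the forecaster could see was the pair of structures, the bonds that change, the level, the medium and the question put to it; what it could not see was any number of the calculation. The step as drawn is `CC(=O)c1ccc([CH2:2][C:9](=[O:3])[N-:1][Br:4])cc1>>CC(=O)c1ccc([CH2:2][N:1]=[C:9]=[O:3])cc1.[Br-:4]`. On the left, the anionic nitrogen N1 carries the bromine Br4 and is joined to the carbonyl carbon C9. C9 also bears O3 and the methylene carbon C2, and C2 stands on a benzene ring with an acetyl group in the para position. On the right, C2 is bonded to N1, C9 stands between N1 and O3, and the bromine has left as an anion. C2-N1 forms, while C2-C9 and N1-Br4 break.

As drawn, from left to right, this step is a Hofmann rearrangement of an N-haloamide anion to an isocyanate and a halide ion.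

The forecaster reasoned that the negative charge on N1 would push the bromine out as C2 slid across to N1. It reasoned that the benzylic C2 should migrate comfortably, and it thought the para acetyl group would make the migration a little more demanding. The forecaster argued that the anionic charge and the screening of the departing anion should strongly assist the loss of bromide. The forecaster judged the barrier from the balance of these effects. At the saddle point, C2-N1 was expected to be only partly formed. N1-Br4 was expected to be stretched well beyond its normal length but still unbroken. The forecaster reasoned that the bromide should depart as the migrating carbon arrived. It judged bond formation and bond cleavage to be roughly balanced, and it concluded that the transition state should be central along the path.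

The calculation locates a saddle point with a single imaginary frequency of 468i cm-1. The bond that forms has a C2-N1 distance of 1.45 Å at the product end of the path, and the saddle point has a C2-N1 distance of 2.12 Å at the transition state. The forecast of 2.05 Å for C2-N1 came out 0.07 Å too short, which counts as a hit. The bond to the bromine starts from an N1-Br4 distance of 1.96 Å at the reactant end of the path and stands at an N1-Br4 distance of 2.57 Å at the transition state. The forecast of 2.45 Å for N1-Br4 came out 0.12 Å too short, which counts as a hit. For the bond that breaks at the migrating carbon, the optimised structures have a C2-C9 distance of 1.55 Å at the reactant end of the path and a C2-C9 distance of 1.79 Å at the transition state.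

Lengths alone leave open how far each bond has travelled, and here a second measure enters: by bond order is meant the Wiberg bond order in the IAO basis, by charge the IAO charge, at B3LYP-D3(BJ)/ma-def2-SVP (with p functions on hydrogen). The saddle point has a C2-N1 bond order of 0.26 at the transition state, a C2-C9 bond order of 0.51 and an N1-Br4 bond order of 0.31. The bond order of N1-Br4 at the transition state, 0.31, is smaller than that of C2-C9, 0.51. Around C9, the same structure has a C9-N1 bond order of 1.77 at the transition state and a C9-O3 bond order of 1.62. Br4 carries -0.10 e on Br4 at the reactant end of the path and -0.70 e on Br4 at the transition state. N1 carries -0.58 e on N1 at the reactant end of the path and -0.37 e on N1 at the transition state.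

How far has each bond come? C2-N1 has made 25% of its change in bond order; C2-C9 has made 44% of its change in bond order; N1-Br4 has made 66% of its change in bond order. Bond cleavage is thus further ahead of bond formation than the forecast of a rough balance suggested. The three forming and breaking bonds have made 45% of their change in bond order on average. The blind forecast that the transition state would be central holds: the saddle point is central. At the transition state, N1-Br4 is further along than C2-N1, and N1-Br4 is further along than C2-C9 at the transition state. Along the path N1-Br4 changes before C2-N1. The path has a single stage.

The energies remain, and they call for a convention: what follows is electronic energy at ωB97M-V/def2-TZVP on geometries from B3LYP-D3(BJ)/ma-def2-SVP (with p functions on hydrogen) in a conductor-like polarizable continuum model of water wherever nothing else is named, with each barrier counted from the reactant at its lowest located minimum; the geometries were optimised in that medium too. The step as a whole comes with a -34.5 kcal/mol reaction energy in electronic energy between the separate, relaxed molecules of the two sides at ωB97M-V/def2-TZVP//B3LYP-D3(BJ)/ma-def2-SVP (with p functions on hydrogen) in a conductor-like polarizable continuum model of water. The continuum medium enters the barrier as well: going from the gas phase to a conductor-like polarizable continuum model of water at B3LYP-D3(BJ)/ma-def2-SVP (with p functions on hydrogen), both on the geometries optimised in a conductor-like polarizable continuum model of water, in electronic energy, lowers the barrier, counted from the reactant at its lowest located minimum, by 3.2 kcal/mol. Across the levels, on the geometries optimised at B3LYP-D3(BJ)/ma-def2-SVP (with p functions on hydrogen), the saddle point's and those of the minima on both sides, the barrier in electronic energy above the reactant at its lowest located minimum in a conductor-like polarizable continuum model of water comes to 15.5 kcal/mol at B3LYP-D3(BJ)/ma-def2-SVP (with p functions on hydrogen), 19.1 kcal/mol at M06-2X/def2-TZVP, 17.7 kcal/mol at PBE0-D3(BJ)/def2-TZVP, 19.4 kcal/mol at ωB97X-D/def2-TZVP and 19.8 kcal/mol at ωB97M-V/def2-TZVP. The blind forecast of 22.0 kcal/mol for the barrier in electronic energy above the reactant at its lowest located minimum at ωB97M-V/def2-TZVP//B3LYP-D3(BJ)/ma-def2-SVP (with p functions on hydrogen) in a conductor-like polarizable continuum model of water came out 2.2 kcal/mol too high.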